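Read off the drawing, the case is compact. In `FC(F)(F)[C:8]([CH:1]=[C:10]=[O:7])=[O:5].C1C[C:3](=[O:2])C1>>FC(F)(F)[C:8]1=[CH:1][C:10](=[O:7])[O:2][C:3]2(CCC2)[O:5]1`, the acyl ketene `[O:7]=[C:10]=[CH:1][C:8](=[O:5])C(F)(F)F` meets cyclobutanone, `[O:2]=[C:3]1CCC1`. The chain O5, C8, C1, C10 belongs to the first molecule, and the carbonyl carbon C3 with its oxygen O2 belongs to the second. O5-C3 forms and C10-O2 forms, and a new ring closes in the product `[O:7]=[C:10]1[CH:1]=[C:8](C(F)(F)F)[O:5][C:3]2(CCC2)[O:2]1`. As drawn, C8-C1 rises to a double bond, and O5-C8, C1-C10 and C3-O2 each drop to a single bond.

The trifluoromethyl group sits on C8. That carbon forms neither new bond, but it is bonded to O5, an atom that gains a bond, and to C1, which is bonded to C10. The fluoro member starts from `[O:7]=[C:10]=[CH:1][C:8](=[O:5])F` and meets the same ketone. It carries a fluorine on C8, and the rest of the drawing is unchanged.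

From the structures one would expect the ketone oxygen to be a weak nucleophile. The forecaster reasoned that attack on C10 would be the demanding part of the addition. A trifluoromethyl group was expected to withdraw electron density by induction alone and to make C10 more willing to accept O2. The forecaster argued that fluorine would also withdraw, but that donation from its lone pair would partly cancel the activation. The forecaster concluded that the trifluoromethyl member would have the lower barrier, and it guessed the size of the gap.

Unless something else is named, an energy here is an electronic energy at ωB97M-V/def2-TZVP on geometries from B3LYP-D3(BJ)/def2-SVP in the gas phase, and a barrier is counted from the separated molecules. The blind forecast that the trifluoromethyl member would have the lower barrier holds: the barrier in electronic energy above the separated molecules at ωB97M-V/def2-TZVP//B3LYP-D3(BJ)/def2-SVP in the gas phase for the fluoro member, 3.0 kcal/mol, is higher than that for the trifluoromethyl member, 0.5 kcal/mol. On the size of the gap, the blind forecast of 2.0 kcal/mol for the gap by which the trifluoromethyl member would lie below the other, both barriers taken in electronic energy above the separated molecules at ωB97M-V/def2-TZVP//B3LYP-D3(BJ)/def2-SVP in the gas phase, came out 0.5 kcal/mol too small, which counts as a hit.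

In the calculation, the barrier in electronic energy above the separated molecules at ωB97M-V/def2-TZVP//B3LYP-D3(BJ)/def2-SVP in the gas phase of the fluoro member lies 2.5 kcal/mol above that of the trifluoromethyl member. The calculation adds that the barrier in electronic energy above the separated molecules at B3LYP-D3(BJ)/def2-SVP in the gas phase for the trifluoromethyl member, -4.7 kcal/mol, is lower than that for the fluoro member, -0.9 kcal/mol.

Bond orders are Wiberg bond orders in the IAO basis and charges are IAO charges, at B3LYP-D3(BJ)/def2-SVP. Each transition state can now be read bond by bond, with O5-C3 standing beside the changed group and C10-O2 at the ketene end. The transition state is early in both members. At the transition state of the trifluoromethyl member, C10-O2 is further along than O5-C3, and C10-O2 is further along than O5-C3 at the transition state of the fluoro member. Turning to O2, the atom that bonds to C10, the charge on O2 at the transition state of the trifluoromethyl member, -0.33 e, is more negative than that at the transition state of the fluoro member, -0.30 e. The two members are about the same in the charge on O5, the charge on C10, the charge on C3 and the synchronicity, all at the transition state.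

The step ends in the two ring products, and the reaction energy in electronic energy between the separate, relaxed molecules of the two sides at ωB97M-V/def2-TZVP//B3LYP-D3(BJ)/def2-SVP in the gas phase for the fluoro member, -16.6 kcal/mol, is higher than that for the trifluoromethyl member, -29.1 kcal/mol.

For the forming bonds as a pair, the mean share of their change in bond order that the two forming bonds have made at the transition state of the trifluoromethyl member, 26%, is smaller than that at the transition state of the fluoro member, 37%. Does the mean share of the forming bonds' change in bond order go along with the barrier in this pair?

In this pair the lower barrier in electronic energy above the separated molecules at ωB97M-V/def2-TZVP//B3LYP-D3(BJ)/def2-SVP in the gas phase goes with the smaller mean share of their change in bond order that the two forming bonds have made at the transition state.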